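In `[CH:7]#[CH:8].C1CO[BH:1]O1>>C1CO[B:1]([CH:7]=[CH2:8])O1` the bonds to be made are C7-B1 and C8-H1, and the bond to be broken is B1-H1. As drawn, from left to right, this step is a hydroboration of an alkyne by a free monomeric borane, boron and hydrogen adding to one side over four centres. The alkyne is ethyne, `[CH:7]#[CH:8]`: C7 and C8 are joined by a triple bond, and each carries one hydrogen atom. The borane, `[BH:1]1OCCO1`, is a five-membered ring of boron, two oxygen atoms and two methylene carbons, with the oxygen atoms flanking B1 and the methylene groups linked to each other. B1 has three neighbours, the two ring oxygen atoms and H1, and carries no formal charge. In the product, `[CH2:8]=[CH:7][B:1]1OCCO1`, C7-C8 is a double bond; C7 bears B1 and one hydrogen atom, and C8 is a methylene end bearing the former H1 and its original hydrogen. Geometries from B3LYP-D3(BJ)/def2-SVP; on them electronic energies in the gas phase, barriers from the separated molecules. -3.8 kcal/mol: by so much this step's barrier moves from B3LYP/def2-SVP, 37.3 kcal/mol, to B3LYP-D3(BJ)/def2-SVP, 33.5 kcal/mol. Of its class 67 steps are computed alike: for them that move has a median of -6.1 kcal/mol, and eight of ten lie between -8.1 kcal/mol and -5.0 kcal/mol: this step lies over the upper end of that span. For a next step of this class computed alike: add the class's median to the barrier at B3LYP/def2-SVP and allow for 2.0 kcal/mol: in eight of ten or more of these steps the sum lay that near the barrier at B3LYP-D3(BJ)/def2-SVP. Taken as it is, this step's barrier at B3LYP/def2-SVP misses the one at B3LYP-D3(BJ)/def2-SVP by 3.8 kcal/mol; with the median added it reads 31.2 kcal/mol and misses by 2.3 kcal/mol: outside the allowance. This step is itself among the 67 steps counted.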